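`Br[C:1]#[N+:7][O-:2].CC[C:4](C(=O)OC)=[CH2:9]`

On seeing the structures, the forecaster thought that C4 would become a quaternary centre. That carbon should carry both the ethyl group and the ester group into the new ring.

The step drawn here, read from left to right, is a 1,3-dipolar cycloaddition of a nitrile oxide to an alkene.

Partner A is `[O-:2][N+:7]#[C:1]Br`, which bears C1, O2 and N7, and partner B is `[CH2:9]=[C:4](CC)C(=O)OC`, which bears C4 and C9. As drawn, C1 carries the bromine and is joined to N7, and N7 is joined to O2. C4 carries the ethyl group and the ester group, and C9 is the bare methylene end of the double bond. Two bonds form, C1-C4 and O2-C9, while C4-C9 drops to a single bond and C1-N7 drops from a triple to a double bond. The ring of the product has five atoms: C1, N7, O2, C9 and C4.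

Which of the two new bonds should be the longer at the transition state? The forecaster expected C1-C4 to be the longer one because that bond ends at the quaternary carbon. It reasoned that O2 would attach to the bare terminal methylene C9. That end was thought to be the electrophilic one, a match for the nucleophilic oxygen of the dipole. The forecaster concluded that O2-C9 should be the shorter bond.

How high should the barrier be? The forecaster reasoned that the bromine on C1 would make the dipole more electrophilic. It expected a cost from building the quaternary carbon. It also expected the acrylate to give up some conjugation as C4 pyramidalized. These opposing influences should leave a moderate barrier above the complex of the two partners.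

How far along the path should the transition state lie? The forecaster reasoned that a strongly exothermic step should place it on the early side. It pictured both forming bonds as still long. The alkene should be only modestly distorted.

The calculation locates a saddle point with a single imaginary frequency of 371i cm-1. In that motion, of the stretching of the two forming bonds in the imaginary mode, C1-C4 makes up 57%, and of the stretching of the two forming bonds in the imaginary mode, O2-C9 makes up 43%.

What are the two contacts in the optimised structure? The carbon-carbon contact shows C1-C4 measuring 2.31 Å at the transition state. The forecast of 2.30 Å for C1-C4 is 0.01 Å shorter than the calculated value and counts as a hit. For the carbon-oxygen contact, the structure has O2-C9 measuring 2.25 Å. The forecast of 2.20 Å for O2-C9 is 0.05 Å shorter than the calculated value and counts as a hit. The finished ring has C1-C4 measuring 1.53 Å at the product end of the path and O2-C9 measuring 1.45 Å.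

The next question concerns the electrons shared in these contacts. Bond orders are Wiberg bond orders in the IAO basis and charges are IAO charges, at B3LYP-D3(BJ)/def2-SVP. The saddle point has a bond order of 0.23 for C1-C4 at the transition state and a bond order of 0.25 for O2-C9. Three other bonds among the reacting atoms stand at a bond order of 2.08 for C1-N7, a bond order of 1.59 for C4-C9 and a bond order of 1.41 for O2-N7.

Where, then, does this structure stand on the path? Along the path the bonds change in one stage. C1-C4 has made 24% of its change in bond order at the transition state, and O2-C9 has made 26% of its change in bond order. At the transition state, O2-C9 and C1-C4 are about equally far along, with a synchronicity of 0.97 at the transition state. The two forming bonds have made 25% of their change in bond order on average at the transition state. The blind forecast that the transition state would be early holds: this is an early transition state.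

Now the energies. The level is M06-2X/def2-TZVP//B3LYP-D3(BJ)/def2-SVP in the gas phase and the energies are given in electronic energy, unless something else is named; a barrier is counted from the complex of the two partners. The ring closure comes with a reaction energy in electronic energy between the minima at the two ends of the path at M06-2X/def2-TZVP//B3LYP-D3(BJ)/def2-SVP in the gas phase that comes to -46.7 kcal/mol.

What do the two partners pay to reach the saddle point? The electronic distortion energy of partner B at B3LYP-D3(BJ)/def2-SVP in the gas phase, 4.0 kcal/mol, is smaller than that of partner A, 15.8 kcal/mol. Against that cost stands an electronic interaction energy of -15.1 kcal/mol between the two distorted partners at the transition state at B3LYP-D3(BJ)/def2-SVP in the gas phase.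

How high is the barrier itself? The barrier in electronic energy above the complex of the two partners in the gas phase, always with the saddle point and the minima on both sides as optimised at B3LYP-D3(BJ)/def2-SVP, comes to 10.3 kcal/mol at B3LYP-D3(BJ)/def2-SVP, 7.9 kcal/mol at B3LYP-D3(BJ)/6-31G(d), 11.1 kcal/mol at B3LYP-D3(BJ)/def2-TZVP, 10.9 kcal/mol at PBE0-D3(BJ)/def2-TZVP and 16.4 kcal/mol at M06-2X/def2-TZVP. The blind forecast of 16.0 kcal/mol for the barrier in electronic energy above the complex of the two partners at M06-2X/def2-TZVP//B3LYP-D3(BJ)/def2-SVP in the gas phase lies 0.4 kcal/mol under the calculated value and counts as a hit.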